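`C[C:8]1(C)[CH:3]=[CH:7][CH:4]=[C:9](Cl)[S:5]1>>C[C:8](C)=[CH:3]/[CH:7]=[CH:4]\[C:9](Cl)=[S:5]`

`CCO[C:9]1=[CH:4][CH:7]=[CH:3][C:8](C)(C)[S:5]1>>CCO[C:9](/[CH:4]=[CH:7]\[CH:3]=[C:8](C)C)=[S:5]`

Each of the two reactions drawn here, read from left to right, is a six-electron ring opening of a 2H-thiopyran, in which the bond from sulfur to the saturated ring carbon breaks, to an open-chain thiocarbonyl compound with a cis middle double bond.

The single change between the two structures is the group on C9: the chloro member carries a chlorine atom there, and the ethoxy member carries an ethoxy group bound through its oxygen. Everything else in the two drawings is the same, so one account serves for both. Each starting molecule is a six-membered ring holding one sulfur atom. S5 is bonded to C8 and to C9. C8 is the saturated ring carbon and carries two methyl groups. The chain C3, C7, C4 links C8 to C9, with double bonds drawn at C3-C7 and C4-C9.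

In the step as drawn, S5-C8 breaks and the ring opens. No new bond joins atoms that were apart. C3-C7 drops to a single bond, and C4-C9 drops to a single bond. C8-C3 rises to a double bond, C7-C4 rises to a double bond, and S5-C9 rises to a double bond.

C9 keeps the same three neighbours in reactant and product: S5, C4 and the group. The group therefore sits on an atom whose two ring bonds both change, directly next to S5, one end of the breaking bond. Each product is an open chain, with the two methyl groups on C8 at one end and the thiocarbonyl carbon C9, still bearing its group, at the other.

At 1.0 kcal/mol or less a gap counts as too close to call; both kinds of energy are asked on one set of geometries, optimised at B3LYP-D3(BJ)/def2-SVP, with the harmonic frequencies from there; the numbers compared are barriers at B3LYP-D3(BJ)/def2-SVP in the gas phase; both members' barriers are counted from the reactant at its lowest located minimum; for the free energies every molecule counts as an ideal gas at 1 atm and 298.15 K.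

The chloro member comes to a barrier of 21.1 kcal/mol in electronic energy, the ethoxy member to one of 16.4 kcal/mol: the two lie 4.7 kcal/mol apart, and the ethoxy member has the lower barrier.

The chloro member's barrier stands at 19.4 kcal/mol and the ethoxy member's at 15.3 kcal/mol in free energy: the ethoxy member has the lower one, by 4.1 kcal/mol.

Going from electronic energy to free energy, the barrier of the chloro member moves by -1.7 kcal/mol, that of the ethoxy member by -1.1 kcal/mol; taken as the ethoxy member's barrier less the chloro member's, the gap is -4.7 kcal/mol in electronic energy and -4.1 kcal/mol in free energy, a move of 0.6 kcal/mol.

Taking the counted pairs of the class together, 263 pairs of 242 reactions, barriers move by 1.6 kcal/mol in the median, gaps by 0.2 kcal/mol, each taken without its sign; in eight of ten pairs the gap moves by 0.7 kcal/mol at most; 160 of the pairs have a gap that is called in electronic energy: in free energy the order is kept in 150 of these, turned round in none and too close to call in 10; this pair is among those counted.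

For a further pair of this class, carry the gap over from electronic energy to free energy unchanged and allow 0.7 kcal/mol, which covers eight cases of ten; against a gap's 0.2 kcal/mol, a barrier's own median move is 1.6 kcal/mol: twice as much or more; these numbers leave aside how near the harmonic treatment comes to the truth.

The gap of this pair moves by 0.6 kcal/mol, which lies within the 0.7 kcal/mol of eight in ten; the pair's order holds: the ethoxy member has the lower barrier in electronic energy and in free energy.

How often such an estimate holds was counted on some computed cases of the class; for further cases it may hold less often.

B3LYP-D3(BJ)/def2-SVP puts the electronic barriers too low: on the same geometries ωB97M-V/def2-TZVP gives 29.8 kcal/mol for the chloro member and 25.4 kcal/mol for the ethoxy member.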